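Start with what sits on the reacting atoms in the drawing: `C[Si](C)(C)CC[CH2:6][C:3](=O)[CH:4]=[N+:8]=[N-:9]>>C[Si](C)(C)CC[CH2:6][CH:4]=[C:3]=O.[N:8]#[N:9]`.

As drawn, from left to right, this step is a Wolff rearrangement.

C3 is a ketone carbon: it carries its oxygen and has two carbon neighbours, C6 on one side and C4 on the other. C6 is a plain methylene, the start of a chain of three methylene groups that ends at a trimethylsilyl group. C4 carries one hydrogen and the diazo group, bonded through N8, with N9 as the terminal nitrogen. As drawn, C4-N8 and N8-N9 are both double bonds, N8 bears the formal positive charge and N9 the formal negative one, and the molecule as a whole is neutral.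

Now the changes. Five bonds change. C6-C3 breaks and C6-C4 forms, so the methylene carbon with its silyl chain is bonded to C4 in place of C3. C4-N8 breaks as well, and C3-C4 rises to a double bond. N8-N9 rises to a triple bond, and the two nitrogens end up as a separate molecule, `N#N`, with both formal charges gone.

What is new in the other product, `C[Si](C)(C)CC[CH2:6][CH:4]=[C:3]=O`, is the ketene unit: C4 now bears its hydrogen, C6 and a double bond to C3, while C3 has lost its bond to C6 and bears two double bonds, one to C4 and one to its oxygen. The silicon end of the chain has no bond that changes.

Both barriers count from the reactant at its lowest located minimum, at B3LYP-D3(BJ)/def2-SVP in the gas phase, with geometries and harmonic frequencies of that level; in this class one molecule passes through the saddle point.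

Added here is the change in zero-point energy, the energy that a molecule's vibrations keep even at absolute zero.

A correction of -3.4 kcal/mol leads from 43.6 kcal/mol in electronic energy to 40.2 kcal/mol with zero-point energy.

104 reactions counted for the class: a median correction of -3.6 kcal/mol, four in five between -3.9 kcal/mol and -3.3 kcal/mol.

For a further reaction of the class: its electronic barrier less 3.6 kcal/mol, margin 0.3 kcal/mol: enough in at least four of five counted reactions.

What the median correction gives here, 40.0 kcal/mol, misses the computed 40.2 kcal/mol by 0.2 kcal/mol: inside the margin. This step's electronic barrier is better taken from ωB97M-V/def2-TZVP, which on the same geometries gives 33.6 kcal/mol.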